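What happens to the atoms in this step, and how high is its barrier: `CC[S@@:2](=O)[O:9][CH2:7][C:5]#[C:3]c1ccccc1F>>CC[S:2](=O)(=[O:9])[C:3](c1ccccc1F)=[C:5]=[CH2:7]`?

C3-S2 has to form and C7-O9 has to break. The step drawn here, read from left to right, is a [2,3] rearrangement of a propargyl sulfinate to an allenyl sulfone.

Let us take the reactant atom by atom. S2 carries an ethyl group and a terminal oxygen drawn with a double bond, and it is joined to O9 by a single bond. S2 is drawn as a stereocentre with a defined configuration. O9 links the sulfur to C7, a methylene carbon, and C7 is bonded to C5. C5 and C3 share a triple bond. C3 carries a phenyl ring with fluorine on the ring carbon next to the one bonded to C3.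

The sulfur therefore has to reach the alkyne carbon that bears the aryl ring, while O9 stays on sulfur and leaves C7. At the saddle point the reacting atoms form a ring of five atoms: C3, S2, O9, C7 and C5.

In the product, S2 is a sulfone sulfur: O9-S2 rises to a double bond, and the new C3-S2 bond joins it to carbon. C3 now bears the sulfur and the aryl ring and is doubly bonded to C5. The triple bond between C3 and C5 has become a double bond, and C5-C7 rises to a double bond, so C5 is the central carbon of an allene and C7 is its terminal methylene end.

Counted from the reactant at its lowest located minimum: electronic energies, gas phase, geometries from B3LYP-D3(BJ)/def2-SVP throughout. This step's barrier reads 33.0 kcal/mol at B3LYP-D3(BJ)/def2-SVP and 26.4 kcal/mol at B3LYP-D3(BJ)/def2-TZVP, a move by -6.6 kcal/mol. The median move among 85 steps of its class computed alike is -6.2 kcal/mol; eight of ten of those steps lie between -7.2 kcal/mol and -5.6 kcal/mol: this step lies inside that span. Take what B3LYP-D3(BJ)/def2-SVP gives for the barrier of a next step computed alike, add the class's median, and the result estimates the B3LYP-D3(BJ)/def2-TZVP barrier within an allowance of 1.0 kcal/mol: no fewer than eight of ten counted steps lay within the allowance. Before anything is added, this step's two barriers stand 6.6 kcal/mol apart; the sum with the median, 26.8 kcal/mol, is 0.4 kcal/mol off, within the allowance. This step is not among the 85 steps counted.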